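How far have the new bonds come when these two molecules reach the saddle point, and how high does that point lie?

The reaction as drawn is `C1CC1[N+:3](=[CH2:1])[O-:6].COC[C:7](C)=[S:8]>>COC[C@:7]1(C)[O:6][N:3](C2CC2)[CH2:1][S:8]1`.

As drawn, from left to right, this step is a 1,3-dipolar cycloaddition of a nitrone to a thiocarbonyl group.

Partner A is `[CH2:1]=[N+:3]([O-:6])C1CC1`, which bears C1, N3 and O6, and partner B is `COC[C:7](C)=[S:8]`, which bears C7 and S8.

Which bonds have to change? Two bonds form, C1-S8 and O6-C7. C1-N3 drops to a single bond, and S8-C7 drops to a single bond. The new ring holds five atoms: C7, O6, N3, C1 and S8. N3 carries the cyclopropyl group, C1 is a methylene end, and C7 carries a methyl group and the methoxymethyl group.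

How close are the reacting atoms at the saddle point? There they form a ring of five atoms, and the shape is endo. The optimised structure has a single imaginary frequency of 179i cm-1 and 2.58 Å for C1-S8 and 2.01 Å for O6-C7 at the transition state. The path ends with C1-S8 measuring 1.87 Å at the product end of the path and O6-C7 measuring 1.46 Å.

How far has each new bond come in terms of bonding? The charges are IAO charges and the bond orders are of Wiberg's kind, in the IAO basis, at B3LYP-D3(BJ)/def2-SVP. In these terms, the bond order of C1-S8 at the transition state, 0.29, is smaller than that of O6-C7, 0.37. C1-S8 stands at 27% of its change in bond order at the transition state, and O6-C7 stands at 35% of its change in bond order. The calculation also assigns a synchronicity of 0.87 at the transition state.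

What has happened to the old bonds meanwhile? They show a C1-N3 bond order of 1.48 at the transition state, an S8-C7 bond order of 1.45 and an N3-O6 bond order of 1.18.

Where does this place the saddle point on the path? The two forming bonds have made 31% of their change in bond order on average, and the saddle point is early.

Which partner gives electrons on the way there? Partner A has given up 0.13 e of charge at the transition state, and partner B has taken up 0.13 e of charge at the transition state.

What does it cost to bend each partner into shape? For the energies, what follows is electronic energy with zero-point energy at PBE0-D3(BJ)/def2-SVP on geometries from B3LYP-D3(BJ)/def2-SVP in the gas phase, with each barrier counted from the complex of the two partners, wherever nothing else is named. The one exception here is the pair of costs and their counterpart, which name their own level: the electronic distortion energy of partner B at B3LYP-D3(BJ)/def2-SVP in the gas phase, 8.0 kcal/mol, is smaller than that of partner A, 11.2 kcal/mol. Against that cost stands an electronic interaction energy of -25.5 kcal/mol between the two distorted partners at the transition state at B3LYP-D3(BJ)/def2-SVP in the gas phase.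

How high is the climb to the saddle point? Level after level on the same structures (the saddle point and the minima on both sides, from B3LYP-D3(BJ)/def2-SVP), the barrier in electronic energy with zero-point energy above the complex of the two partners in the gas phase reads 2.2 kcal/mol at B3LYP-D3(BJ)/def2-SVP, 4.4 kcal/mol at M06-2X/def2-TZVP, 2.3 kcal/mol at PBE0-D3(BJ)/def2-TZVP, 5.5 kcal/mol at ωB97X-D/def2-TZVP and 0.5 kcal/mol at PBE0-D3(BJ)/def2-SVP.

Where does the step end? The ring closes with a reaction energy of -21.6 kcal/mol in electronic energy with zero-point energy between the minima at the two ends of the path at PBE0-D3(BJ)/def2-SVP//B3LYP-D3(BJ)/def2-SVP in the gas phase.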